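`C[Si](C)(C)C[C@H:8]([CH:9]=[CH2:7])[O:3][C:2]#[N:5]`

The ring in which the bonds change has six atoms: N5, C2, O3, C8, C9 and C7. In the reactant, `C[Si](C)(C)C[C@H:8]([CH:9]=[CH2:7])[O:3][C:2]#[N:5]`, these six atoms are an open chain, and its two ends, N5 and C7, carry no bond to each other. N5 is the terminal nitrogen of a cyano group. The carbon of that group, C2, is bound to O3, and O3 links the cyano group to C8, a saturated carbon bearing one hydrogen. C8 also carries a vinyl group, whose inner carbon is C9 and whose terminal methylene is C7. The remaining substituent on C8 is a trimethylsilylmethyl group, attached through its methylene, so the silicon stands one atom away from the ring of reacting atoms. C8 is the one stereogenic centre of the reactant as drawn.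

In the one step drawn here, N5-C7 forms and O3-C8 breaks. Around the ring, C2-O3 rises to a double bond, C8-C9 rises to a double bond, N5-C2 drops to a double bond and C9-C7 drops to a single bond.

The product is `C[Si](C)(C)C/[CH:8]=[CH:9]\[CH2:7][N:5]=[C:2]=[O:3]`. Its three-carbon chain now ends at C7 in a methylene that bears an isocyanate group, in which C2 stands between N5 and O3 and O3 is the terminal atom. The trimethylsilylmethyl group stays on C8, which keeps its hydrogen but is no longer stereogenic. C9 keeps its hydrogen as well. As drawn, the methylene of the trimethylsilylmethyl group and C7 stand on the same side of the new alkene.

This reaction's class has a card, which rests on 48 reactions of our own computing; each is, as drawn, a [3,3]-sigmatropic rearrangement of an allylic cyanate or thiocyanate to an isocyanate or isothiocyanate, and has a path that joins its two ends; all of them are computed here along the path that forms the new stereogenic double bond in the (Z) form, and start from an allyl cyanate or allyl thiocyanate. The level is ωB97M-V/def2-TZVP//B3LYP-D3(BJ)/def2-SVP in the gas phase, the energies are electronic, and a barrier counts from the minimum at the reactant end of the path. From 14.2 kcal/mol to 19.8 kcal/mol run the middle eight tenths of the card's barriers; the median of all is 17.6 kcal/mol. As an estimate for a member left out, the median of the others has a mean absolute error of 2.0 kcal/mol; for 67% of the members it lies within two kcal/mol. Made without this reaction, the estimate is 17.6 kcal/mol. Its calculated barrier is 15.8 kcal/mol. Among the card's barriers this one lies inside the span that holds eight of ten. The estimate came out 1.8 kcal/mol too high, a miss about as large as the card's mean error of 2.0 kcal/mol. At the saddle point, N5-C7: between 2.40 Å and 2.65 Å in eight of ten of the card's reactions, 2.56 Å by the card's estimate, 2.52 Å in the calculation; O3-C8: between 1.97 Å and 2.13 Å in eight of ten of the card's reactions, 2.04 Å by the card's estimate, 2.09 Å in the calculation. By how far its bonds have changed, this is an early transition state.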